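The 3-nitrophenyl member reacts as `C[C@@:4]1(c2cccc([N+](=O)[O-])c2)[CH:2]=[CH:6][CH2:9]1>>C/[C:4](c1cccc([N+](=O)[O-])c1)=[CH:2]/[CH:6]=[CH2:9]`, and the trimethoxysilyl member as `CO[Si](OC)(OC)[C@:4]1(C)[CH:2]=[CH:6][CH2:9]1>>CO[Si](OC)(OC)/[C:4](C)=[CH:2]\[CH:6]=[CH2:9]`. As drawn, from left to right, either reaction is an electrocyclic ring opening of a cyclobutene.

Both members share the same ring and the same set of bond changes. Each reactant is a cyclobutene: a ring of four carbon atoms that holds one double bond. Going round the ring, C4 is singly bonded to C2, C2 is doubly bonded to C6, C6 is singly bonded to C9, and C9 is singly bonded to C4. C2 and C6 each carry one hydrogen, C9 is a methylene carbon, and C4 bears no hydrogen and carries a methyl group in both members. As drawn, C4-C9 breaks and no new pair of atoms becomes bonded. C2-C6 drops to a single bond, C4-C2 rises to a double bond, and C6-C9 rises to a double bond. The one group that is changed is the other substituent on C4, an atom of the breaking bond. In the 3-nitrophenyl member it is a benzene ring bonded to C4 through one ring carbon, with a nitro group at the meta position. In the trimethoxysilyl member it is a silicon atom bonded to C4 and carrying three methoxy groups. Each product is an open-chain diene, with C4 and C2 joined by one double bond, C6 and C9 by the other, and C9 as a methylene end.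

One set of geometries, from B3LYP-D3(BJ)/def2-SVP, serves both levels; at 1.0 kcal/mol or less a gap counts as too close to call; every barrier below is an electronic energy in the gas phase; either member's barrier starts from the reactant at its lowest located minimum. At B3LYP-D3(BJ)/def2-SVP one finds a barrier of 32.7 kcal/mol for the 3-nitrophenyl member and of 27.5 kcal/mol for the trimethoxysilyl member; between the two lies a gap of 5.2 kcal/mol, the trimethoxysilyl member being the lower. At B3LYP-D3(BJ)/def2-TZVP the calculation gives 30.7 kcal/mol for the 3-nitrophenyl member and 25.7 kcal/mol for the trimethoxysilyl member, a gap of 5.0 kcal/mol with the trimethoxysilyl member as the lower. Between B3LYP-D3(BJ)/def2-SVP and B3LYP-D3(BJ)/def2-TZVP the two barriers move by -2.0 kcal/mol (the 3-nitrophenyl member) and -1.8 kcal/mol (the trimethoxysilyl member); taken as the trimethoxysilyl member's barrier less the 3-nitrophenyl member's, the gap is -5.2 kcal/mol at B3LYP-D3(BJ)/def2-SVP and -5.0 kcal/mol at B3LYP-D3(BJ)/def2-TZVP, a move of 0.2 kcal/mol. Taking the counted pairs of the class together, 177 pairs of 120 reactions, by size, the median move is 2.2 kcal/mol for a barrier and 0.1 kcal/mol for a gap, and eight gaps of ten move by 0.4 kcal/mol or less; counted over the 110 pairs whose gap is called at B3LYP-D3(BJ)/def2-SVP: the same order at B3LYP-D3(BJ)/def2-TZVP in 98, the other order in none, too close to call in 12; this pair is among those counted. As for a further pair of this class, the gap at B3LYP-D3(BJ)/def2-SVP stands for the gap at B3LYP-D3(BJ)/def2-TZVP, give or take 0.4 kcal/mol in eight cases of ten; against a gap's 0.1 kcal/mol, a barrier's own median move is 2.2 kcal/mol: twice as much or more; the 0.4 kcal/mol comes from the spread of the gaps' moves and holds nothing of the error of either level. This pair's own move of the gap, 0.2 kcal/mol, lies within the 0.4 kcal/mol of eight in ten; the trimethoxysilyl member has the lower barrier at B3LYP-D3(BJ)/def2-SVP and at B3LYP-D3(BJ)/def2-TZVP alike: the order holds.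

How often such an estimate holds was counted on some computed cases of the class; for further cases it may hold less often.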